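`CCC[C:6]1(CCC)[N:7]=[N:8][CH2:1][S:2]1`

Two propyl groups sit on C6 of the reactant `CCC[C:6]1(CCC)[N:7]=[N:8][CH2:1][S:2]1`, and this quaternary carbon is one of the two ring carbons that lose a bond to nitrogen; the other, C1, carries two hydrogens. The step as drawn is `CCC[C:6]1(CCC)[N:7]=[N:8][CH2:1][S:2]1>>CCC[C-:6](CCC)[S+:2]=[CH2:1].[N:7]#[N:8]`. As drawn, from left to right, this step is a loss of dinitrogen from a 2,5-dihydro-1,3,4-thiadiazole to a reactive thiocarbonyl ylide, which goes on to a thiirane in the Barton-Kellogg olefination. The reactant is a single neutral molecule with a five-membered ring built from C6, S2, C1, N8 and N7, in which N8 and N7 are joined by a double bond. The nitrogen atoms carry no substituent of any kind. The product side has two molecules. One is dinitrogen, `[N:7]#[N:8]`, made of N7 and N8 alone. The other is the open-chain ylide `CCC[C-:6](CCC)[S+:2]=[CH2:1]`, which bears a formal positive charge on S2 and a formal negative charge on C6, with no net charge over the molecule. Two bonds break: C1-N8 and N7-C6. Each is a bond from a ring carbon to nitrogen, and with both gone the nitrogen pair has no link to the carbon and sulfur atoms. N8-N7 rises to a triple bond. C1-S2 rises to a double bond, and C1 is a methylene end in the product. The product side holds no bond between atoms that stood unbonded in the reactant. The level is B3LYP-D3(BJ)/def2-SVP in the gas phase, for geometries and harmonic frequencies too; in this class one molecule becomes two; a reaction energy here is the product side's energy less the reactant side's, taken between the separate, relaxed molecules of the two sides. In electronic energy the reaction energy is 13.9 kcal/mol, with zero-point energy 8.9 kcal/mol: this step's correction comes to -5.0 kcal/mol. Zero-point energy is what vibrations hold even at absolute zero; one molecule ends as two, so some vibrations have turned into free motion, and the product side holds less zero-point energy. Class aside, over 8,144 computed steps in which one molecule becomes two, none larger than 24 non-hydrogen atoms, around a median of -3.8 kcal/mol, four in five of the corrections lie from -5.0 kcal/mol to -2.4 kcal/mol; so a step of no known class is estimated by its electronic reaction energy less 3.8 kcal/mol, with 1.4 kcal/mol as the margin. Within the class, over 31 counted steps, the correction has its median at -4.5 kcal/mol; -5.0 kcal/mol to -4.2 kcal/mol holds four of five; this step lies at the lower end of that range. Knowing the class sharpens the estimate: take 4.5 kcal/mol off the electronic reaction energy of a further step to reach the one with zero-point energy, margin 0.5 kcal/mol (how far that range reaches from its median); it is the correction's spread that the margin measures: how accurate the reaction energy is at this level is another matter. Worked on this step, the rule by the count of molecules gives 10.1 kcal/mol; computed: 8.9 kcal/mol; 1.2 kcal/mol apart, inside the count's margin of 1.4 kcal/mol. The class's rule on this step: 13.9 kcal/mol less 4.5 kcal/mol gives 9.4 kcal/mol, 0.5 kcal/mol from the computed 8.9 kcal/mol, inside the class's margin of 0.5 kcal/mol; the nearer estimate is the class's. With the geometries unchanged, a better level, ωB97M-V/def2-TZVP, gives this step an electronic reaction energy of +8.0 kcal/mol.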